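How high is the barrier of the step `C[CH2:3][OH:7].FC(F)[C:9](c1cccc(C(F)(F)F)c1)=[O:5]>>C[CH:3]=[O:7].FC(F)[C@H:9](c1cccc(C(F)(F)F)c1)[OH:5]`, and which number does that word stand for? In the alcohol, C3 carries a methyl group, H3 and the hydroxyl group O7-H7. In the ketone, C9 carries the carbonyl oxygen O5, a difluoromethyl group and an aryl ring with a trifluoromethyl group in the meta position. H3-C3 breaks and H3-C9 forms; O7-H7 breaks and H7-O5 forms. C3-O7 rises to a double bond and C9-O5 drops to a single bond. As drawn, from left to right, this step is an uncatalysed transfer of two hydrogens from an alcohol to a carbonyl group.

The forecaster reasoned that the two fluorines and the ring's trifluoromethyl group would make C9 markedly electrophilic. It thought ethanol would be a weak hydride source with its methyl group on C3. The step should still demand compression and partial charge separation with no metal or acid to polarize the carbonyl, and the fluorines should offset that cost only in part. For the reaction energy, the forecaster reasoned that trading a ketone for an aldehyde should cost energy, and that aryl conjugation should add to that cost. It expected the difluoromethyl group to destabilize the ketone and a contact between hydroxyl and fluorine to help the product alcohol, and it concluded that these should outweigh the aldehyde penalty.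

The setting, unless another is named: electronic energy, ωB97M-V/def2-TZVP//B3LYP-D3(BJ)/def2-SVP, the gas phase, with a barrier measured from the separated molecules. The calculation gives a barrier that comes to 26.5 kcal/mol above the separated molecules, in electronic energy at ωB97M-V/def2-TZVP//B3LYP-D3(BJ)/def2-SVP in the gas phase. The blind forecast of 34.0 kcal/mol for the barrier in electronic energy above the separated molecules at ωB97M-V/def2-TZVP//B3LYP-D3(BJ)/def2-SVP in the gas phase proved 7.5 kcal/mol too high.

The same saddle point can also be quoted at other levels. Level after level on the same structures (the saddle point and the minima on both sides, from B3LYP-D3(BJ)/def2-SVP), the barrier in electronic energy above the separated molecules in the gas phase reads 17.6 kcal/mol at B3LYP-D3(BJ)/def2-SVP, 25.5 kcal/mol at M06-2X/6-311+G(d,p), 19.9 kcal/mol at PBE0-D3(BJ)/def2-TZVP, 25.7 kcal/mol at ωB97X-D/def2-TZVP and 26.5 kcal/mol at ωB97M-V/def2-TZVP. Each shift starts from the level of the geometry. In electronic energy in the gas phase, the change from B3LYP-D3(BJ)/def2-SVP to M06-2X/6-311+G(d,p)//B3LYP-D3(BJ)/def2-SVP raises the barrier, counted from the separated molecules, by 7.9 kcal/mol. Next, in electronic energy in the gas phase, the change from B3LYP-D3(BJ)/def2-SVP to PBE0-D3(BJ)/def2-TZVP//B3LYP-D3(BJ)/def2-SVP raises the barrier, counted from the separated molecules, by 2.3 kcal/mol. Then, in electronic energy in the gas phase, the change from B3LYP-D3(BJ)/def2-SVP to ωB97X-D/def2-TZVP//B3LYP-D3(BJ)/def2-SVP raises the barrier, counted from the separated molecules, by 8.1 kcal/mol.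

The step ends in a -6.4 kcal/mol reaction energy between the minima at the two ends of the path, in electronic energy at ωB97M-V/def2-TZVP//B3LYP-D3(BJ)/def2-SVP in the gas phase. The same path has a -3.8 kcal/mol reaction energy between the minima at the two ends of the path, in electronic energy at B3LYP-D3(BJ)/def2-SVP in the gas phase. The two sides have a -3.5 kcal/mol reaction energy between the separate, relaxed molecules of the two sides, in electronic energy at ωB97M-V/def2-TZVP//B3LYP-D3(BJ)/def2-SVP in the gas phase. The blind forecast of -3.0 kcal/mol for the reaction energy in electronic energy between the separate, relaxed molecules of the two sides at ωB97M-V/def2-TZVP//B3LYP-D3(BJ)/def2-SVP in the gas phase proved 0.5 kcal/mol too high, which counts as a hit.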